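`C[Si](C)(C)/[CH:5]=[CH:2]/[CH2:7][B:3](Cl)Cl>>C[Si](C)(C)[C@H:5]([CH:2]=[CH2:7])[B:3](Cl)Cl`

`CC(C)O/[CH:5]=[CH:2]/[CH2:7][B:3](Cl)Cl>>CC(C)O[C@@H:5]([CH:2]=[CH2:7])[B:3](Cl)Cl`

Taken from left to right as drawn, the one reaction is a 1,3-borotropic shift of an allylboron compound and so is the other.

The single change between the two structures is the group on C5: the trimethylsilyl member has a trimethylsilyl group there, bound through silicon, and the isopropoxy member has an isopropoxy group, bound through oxygen. On the left-hand side of each reaction stands an open chain. B3, carrying two chlorines, is bonded to the methylene carbon C7, C7 is bonded to C2, and C2 is double-bonded to C5. On the right-hand side stands an isomer of that chain, in which B3 is bonded to C5 and C2 and C7 form a vinyl group on C5. In both reactions, the right-hand side has the new bond B3-C5, and B3-C7 is lost. C7-C2 rises to a double bond, and C2-C5 drops to a single bond. The changed group sits directly on C5, an atom whose bonds change, on both sides of each reaction. On the left-hand side, that carbon lies three bonds from B3, along the chain through C2 and C7. On the right-hand side, the changed group and B3 share C5, which also carries the vinyl group and one hydrogen.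

Lower means further towards the negative; at 1.0 kcal/mol or less apart, two reaction energies are too close to call; what is compared throughout is the electronic reaction energy at B3LYP-D3(BJ)/def2-SVP; reactants and products keep their gas-phase structures, and the solvent model is applied to these in a single-point calculation; a reaction energy is, for both members, the difference between the reactant and the product, each at its lowest located minimum, left-hand side subtracted from right-hand side.

The reaction energies in the gas phase are -5.6 kcal/mol (the trimethylsilyl member) and 10.1 kcal/mol (the isopropoxy member): a difference of 15.7 kcal/mol, and the trimethylsilyl member lies lower.

Taken in a conductor-like polarizable continuum model of acetonitrile, the reaction energy is -5.9 kcal/mol in the trimethylsilyl member's case and 10.1 kcal/mol in the isopropoxy member's; the trimethylsilyl member's reaction energy is the lower of the two, by 16.0 kcal/mol.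

Subtracting the trimethylsilyl member's reaction energy from the isopropoxy member's gives the energy of a formal exchange: the isopropoxy member's reaction forwards, the trimethylsilyl member's backwards.

On going from the gas phase to the conductor-like model of acetonitrile the reaction energy of the trimethylsilyl member shifts by -0.3 kcal/mol, the one of the isopropoxy member by 0.0 kcal/mol; the difference between the two changes by 0.3 kcal/mol, from +15.7 kcal/mol to +16.0 kcal/mol.

From 89 reactions of this class 88 pairs were formed and counted: the median sizes are 0.3 kcal/mol for the shift of a reaction energy and 0.4 kcal/mol for the change of a difference; in eight pairs out of ten the change stays at 0.7 kcal/mol or less; a lower member is named in the gas phase in 69 pairs; in the conductor-like model of acetonitrile that member stays lower in 68, gives way in none, and the call is too close in 1; this pair was itself counted.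

For a pair of the class that was not counted, the difference in the gas phase serves as the estimate in the conductor-like model of acetonitrile, to within 0.7 kcal/mol eight times out of ten; of the 69 ranked pairs the ranking survives in 68; in this class one reaction energy alone shifts no more than a difference changes: 0.3 kcal/mol against 0.4 kcal/mol in the median; agreement between the two settings is counted; the accuracy of the continuum model is a separate matter.

This pair's own difference changes by 0.3 kcal/mol between the two settings, within the rule's 0.7 kcal/mol; the trimethylsilyl member stays the lower member, in the gas phase and in the conductor-like model of acetonitrile.

How often such an estimate holds was counted on some computed cases of the class; for further cases it may hold less often.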